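`C[C:4]#[N+:2][O-:8].CS[C:1]1=[CH:3]C(=O)C=CC1=O`

Count the ring before believing it: five atoms, C4, N2 and O8 from one molecule, C1 and C3 from the other. The reaction as drawn is `C[C:4]#[N+:2][O-:8].CS[C:1]1=[CH:3]C(=O)C=CC1=O>>CS[C@@:1]12C(=O)C=CC(=O)[C@@H:3]1[C:4](C)=[N:2][O:8]2`. The step drawn here, read from left to right, is a 1,3-dipolar cycloaddition of a nitrile oxide to an alkene. Check the left side atom by atom. In `C[C:4]#[N+:2][O-:8]` the methyl group stands on C4, C4 is joined to N2 by a triple bond, N2 carries a formal positive charge, and O8, joined to N2 by a single bond, carries the formal negative charge. In `CS[C:1]1=[CH:3]C(=O)C=CC1=O` C1 and C3 share a double bond inside a six-membered ring that holds two carbonyl groups; C1 bears the sulfur that carries the second methyl group, and C3 bears a hydrogen. Now the right side. Two new bonds, C4-C3 and O8-C1, close a second ring. C3-C1 drops to a single bond, and C4-N2 is drawn double there, where it was triple. C1 ends with the sulfur, O8, C3 and a carbonyl carbon as its neighbours.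

The drawing shows what changes; the height of the barrier and the order of events belong to the calculation. Unless something else is named, an energy here is an electronic energy at B3LYP-D3(BJ)/def2-SVP in the gas phase and a barrier is counted from the complex of the two partners. By bond order is meant the Wiberg bond order in the IAO basis, by charge the IAO charge.

Test the two forming bonds at a point on the path. How far is C4 from C3 there, and O8 from C1? 25% into the stretch of the path in which the bonds change, the electronic energy at B3LYP-D3(BJ)/def2-SVP in the gas phase stands at 13.0 kcal/mol above the complex of the two partners; C4-C3 is 2.15 Å long (bond order 0.29), O8-C1 is 2.43 Å long (0.15). Where, then, does the transition state lie? 29% of the stretch of the path in which the bonds change lies before the transition state. And how high is it? The calculation gives a 13.2 kcal/mol barrier above the complex of the two partners, in electronic energy at B3LYP-D3(BJ)/def2-SVP in the gas phase. Beside it stands a 15.9 kcal/mol barrier above the complex of the two partners, in electronic energy at ωB97M-V/def2-TZVP//B3LYP-D3(BJ)/def2-SVP in the gas phase.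

How far have C4-C3 and O8-C1 come by then, as a pair? At the transition state the two forming bonds stand, on average, at 27% of their change in bond order; under 40% counts as early and over 60% as late, so it is early; the per cent of the stretch measures something else, the place on the way. An average can hide a gap between two bonds. Which is further along at the transition state, C4-C3 or O8-C1? C4-C3 is further along than O8-C1 at the transition state. And along the path, do the two bonds change together, or one after the other? Along the path O8-C1 lags behind C4-C3. At what point does each reach its midpoint? C4-C3 reaches half of its change at 36% of the stretch of the path in which the bonds change, and O8-C1 reaches half of its change at 67% of that stretch. The path runs in one stage.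

One more check: how long are C4-C3 and O8-C1 at the close of the stretch, and what bond orders do they carry? 100% into the stretch of the path in which the bonds change, the electronic energy at B3LYP-D3(BJ)/def2-SVP in the gas phase stands at 18.5 kcal/mol below the complex of the two partners; C4-C3 is 1.53 Å long (bond order 0.94), O8-C1 is 1.54 Å long (0.83). From the point at 100% of that stretch the energy has 3.8 kcal/mol yet to fall to the minimum at the product end of the path. The step has a reaction energy that comes to -22.3 kcal/mol between the minima at the two ends of the path, in electronic energy at B3LYP-D3(BJ)/def2-SVP in the gas phase. For steps of this kind the more reliable ωB97M-V/def2-TZVP puts the reaction energy about 10 kcal/mol lower than B3LYP-D3(BJ)/def2-SVP does, which would make it about -32 kcal/mol for this step.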